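Let us put the reactant end of the path on the board, with every bond still as drawn: `C[C-:5]1C[C@H:2]([OH:6])[N:1]=[O+:8]1`. It is a five-membered ring. O8 carries the formal positive charge and is joined to N1 by a double bond. C5 carries the formal negative charge and a methyl group, and it is bonded to O8. C2 carries the hydroxyl group, whose oxygen is O6, and it is bonded to N1. One methylene carbon links C5 and C2.

Beside it we write the product end, `C[C:5]1([OH:6])C[CH:2]=[N:1][O:8]1`. The ring is still there, the same five atoms. The hydroxyl group now stands on C5, next to the methyl group, and both formal charges are gone. Reading the two drawings against each other, C5-O6 forms and C2-O6 breaks, C2-N1 rises to a double bond, and N1-O8 drops to a single bond. The hydroxyl oxygen goes from one ring carbon to the other across the methylene bridge, and the reacting atoms form a ring of four atoms at the transition state.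

What do we want to know as we walk along? How high is the climb? Where on the way does the transition state lie? How do the lengths of C5-O6 and C2-O6 stand at the points we stop at? And does all this happen in one go or in separate stages?

Two conventions, and then we walk. For the bonds, bond orders are Wiberg bond orders in the IAO basis. For the energies, unless something else is named, an energy here is an electronic energy at B3LYP-D3(BJ)/def2-SVP in the gas phase, and a barrier is counted from the minimum at the reactant end of the path.

Our opening stop is on the reactant side of the stretch, and there we look at O6 and its two carbon neighbours: at 25% of the stretch of the path in which the bonds change the electronic energy at B3LYP-D3(BJ)/def2-SVP in the gas phase is 20.9 kcal/mol above the minimum at the reactant end of the path, with C5-O6 at 2.29 Å (bond order 0.18), C2-O6 at 1.78 Å (0.57).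

Now the question of where the top is. In the calculation, the transition state lies at 34% of the stretch of the path in which the bonds change. Judged by how far the bond changes have come, the transition state is early. For the height of that top the path itself shows a 22.2 kcal/mol barrier in electronic energy above the minimum at the reactant end of the path at B3LYP-D3(BJ)/def2-SVP in the gas phase. On the same geometries the second method yields a 20.2 kcal/mol barrier in electronic energy above the minimum at the reactant end of the path at ωB97M-V/def2-TZVP//B3LYP-D3(BJ)/def2-SVP in the gas phase.

How far along is each of the two bonds to O6 when its change is at its midpoint? For the bond that opens, C2-O6 is half changed at 32% of the stretch of the path in which the bonds change. For the bond that closes, C5-O6 is half changed at 54% of that stretch. On the question of stages, along the path the bonds change in one stage.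

We go on past the top, toward the product side. Again the thing to watch is O6: how long is its link to C2 now, how long its link to C5, and where does the energy stand relative to our starting minimum? The optimised path has this to show: at 76% of the stretch of the path in which the bonds change the electronic energy at B3LYP-D3(BJ)/def2-SVP in the gas phase is 1.1 kcal/mol below the minimum at the reactant end of the path, with C5-O6 at 1.79 Å (bond order 0.72), C2-O6 at 2.29 Å (0.07).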